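In `[CH2:5]=[CH:3][CH2:7][O:2][c:8]1cc[cH:6][c:1]([N+](=O)[O-])[cH:11]1` the ether oxygen O2 sits on ring carbon C8 and carries an allyl chain, C7 to C3 to C5. The ring carbon next to C8, C11, bears a hydrogen, and its other neighbour, C1, bears the nitro group. Reaching `[CH2:7]=[CH:3][CH2:5][C@@H:11]1[C:8](=[O:2])C=C[CH:6]=[C:1]1[N+](=O)[O-]` requires that O2-C7 breaks and that C11-C5 forms. C8-O2 rises to a double bond, C7-C3 rises to a double bond, and C3-C5 drops to a single bond. C11 becomes a tetrahedral carbon between the new carbonyl group and the carbon with the nitro group. The six reacting atoms form a ring in the transition state, and its shape is a boat.

The forecaster reasoned that the new carbonyl and carbon-carbon bonds would roughly pay for the lost ring delocalisation and the lost carbon-oxygen bond, so that the dienone should lie somewhat above the ether. It thought that the nitro group next to the new tetrahedral centre would add a little to that cost. For the barrier, the forecaster argued that the nitro group would deplete electron density at C11, which should raise the barrier slightly. The forecaster expected the boat to lie above a chair arrangement of the same six atoms.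

An energy needs a convention: unless something else is named, an energy here is an electronic energy at ωB97M-V/def2-TZVP on geometries from B3LYP-D3(BJ)/def2-SVP in the gas phase, and a barrier is counted from the reactant at its lowest located minimum. At this level the calculation gives a 44.0 kcal/mol barrier. On the height, the forecast of 39.0 kcal/mol for the barrier came out 5.0 kcal/mol too low. On the balance of the two sides, the blind forecast of 6.0 kcal/mol for the reaction energy between the separate, relaxed molecules of the two sides at ωB97M-V/def2-TZVP came out 4.3 kcal/mol too low.

Zero-point energy is the vibrational energy that a molecule keeps even in its ground state. At this level, going from electronic energy to electronic energy with zero-point energy lowers the barrier by 1.8 kcal/mol. Enthalpy adds the thermal energy of translation, rotation and vibration. Here going from electronic energy to enthalpy lowers the barrier by 2.0 kcal/mol. Free energy further includes the entropy, in the simplest treatment with every vibration taken as a harmonic oscillator. The calculation gives a 43.2 kcal/mol barrier in free energy (harmonic, 1 atm) above the reactant at its lowest located minimum at ωB97M-V/def2-TZVP//B3LYP-D3(BJ)/def2-SVP in the gas phase. In the treatment of low modes after Grimme, the entropy of each vibration is a blend of a harmonic oscillator's and a free rotor's, with the rotor weighing in as the vibration gets softer. This treatment gives a 42.7 kcal/mol barrier in free energy (low modes after Grimme, 1 atm) above the reactant at its lowest located minimum at ωB97M-V/def2-TZVP//B3LYP-D3(BJ)/def2-SVP in the gas phase.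

The second choice is the starting point. The path itself ends in a minimum on the reactant side, and the calculation gives a 43.9 kcal/mol barrier in electronic energy above the minimum at the reactant end of the path at ωB97M-V/def2-TZVP//B3LYP-D3(BJ)/def2-SVP in the gas phase.

The third choice is the level of theory: on this one geometry the barrier in electronic energy above the reactant at its lowest located minimum comes to 36.8 kcal/mol at B3LYP-D3(BJ)/def2-SVP, 35.0 kcal/mol at B3LYP-D3(BJ)/def2-TZVP, 45.1 kcal/mol at ωB97X-D/def2-SVP, 43.6 kcal/mol at ωB97X-D/def2-TZVP and 44.0 kcal/mol at ωB97M-V/def2-TZVP. The medium comes at the end, and at the level of the geometry going from the gas phase to a conductor-like polarizable continuum model of toluene at B3LYP-D3(BJ)/def2-SVP lowers the barrier by 1.1 kcal/mol, while going from the gas phase to a conductor-like polarizable continuum model of acetonitrile at B3LYP-D3(BJ)/def2-SVP lowers the barrier by 1.9 kcal/mol.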